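`O=C1CC[N+:6](=[CH2:9])[N-:3]1.CO[C:2]#[CH:5]>>CO[C:2]1=[CH:5][CH2:9][N:6]2CCC(=O)[N:3]21`
`O=C1CC[N+:6](=[CH2:9])[N-:3]1.COC[C:2]#[CH:5]>>COC[C:2]1=[CH:5][CH2:9][N:6]2CCC(=O)[N:3]21`
Each of the two reactions drawn here, read from left to right, is a 1,3-dipolar cycloaddition of an azomethine imine to an alkyne.

Same in the methoxy member and the methoxymethyl member: the azomethine imine, one molecule for both. It is a five-membered ring of a carbonyl carbon, two methylene carbons and two adjacent nitrogens. N6 carries the positive charge and an exocyclic double bond to the methylene carbon C9; N3 carries the negative charge and is bonded to the carbonyl carbon. The other partner is a terminal alkyne in each case, with hydrogen on C5 and the varied group on C2. Two bonds form, the same two in both: C9-C5 and N3-C2. No bond breaks as drawn: C9-N6 drops to a single bond, and C5-C2, triple in the alkyne, is double in the product. The one change is on C2, an atom that gains a bond: in the methoxy member the group's oxygen is bonded straight to C2, and in the methoxymethyl member a methylene carbon stands between that oxygen and C2. Each product is a neutral bicycle of two five-membered rings sharing the nitrogen-nitrogen bond. The group stays on C2, now a ring carbon bonded to N3.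

At 1.0 kcal/mol or less a gap counts as too close to call; the zero of both barriers is the separated molecules; both levels use one set of geometries, optimised at B3LYP-D3(BJ)/def2-SVP; the numbers compared are electronic energies in the gas phase. At M06-2X/def2-TZVP, the methoxy member has a barrier of 7.4 kcal/mol and the methoxymethyl member one of 8.5 kcal/mol: the methoxy member has the lower barrier, by 1.1 kcal/mol. The barriers at ωB97M-V/def2-TZVP are 6.1 kcal/mol for the methoxy member and 7.5 kcal/mol for the methoxymethyl member: the methoxy member has the lower barrier, by 1.4 kcal/mol. Between M06-2X/def2-TZVP and ωB97M-V/def2-TZVP the two barriers move by -1.3 kcal/mol (the methoxy member) and -1.0 kcal/mol (the methoxymethyl member); the gap, the methoxymethyl member's barrier less the methoxy member's, goes from +1.1 kcal/mol to +1.4 kcal/mol: a move of 0.3 kcal/mol. Taking the counted pairs of the class together, 259 pairs of 252 reactions, a barrier's move has a median size of 1.0 kcal/mol, a gap's move one of 0.2 kcal/mol, and eight of ten gaps move by no more than 0.4 kcal/mol; 197 of the pairs have a gap that is called at M06-2X/def2-TZVP: at ωB97M-V/def2-TZVP the order is kept in 196 of these, turned round in none and too close to call in 1; this pair is among those counted. As for a further pair of this class, the estimate of the gap at ωB97M-V/def2-TZVP is the gap at M06-2X/def2-TZVP, to within 0.4 kcal/mol in eight cases of ten; a single barrier is another matter: its median move, 1.0 kcal/mol, is at least twice the gap's, 0.2 kcal/mol; none of these numbers says how accurate either level is. Here the gap moves by 0.3 kcal/mol, which is within the allowance of 0.4 kcal/mol; the methoxy member has the lower barrier at M06-2X/def2-TZVP and at ωB97M-V/def2-TZVP alike: the order holds.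

How often such an estimate holds was counted on some computed cases of the class; for further cases it may hold less often.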